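`CC(=O)N(C)[CH:5]=[CH2:2].FC(F)(F)[C:6](=[O:10])[O:1][OH:4]>>CC(=O)N(C)[C@@H:5]1[CH2:2][O:4]1.FC(F)(F)[C:6]([OH:10])=[O:1]`

`CC(=O)N(C)[CH:5]=[CH2:2].C[C:6](=[O:10])[O:1][OH:4]>>CC(=O)N(C)[C@@H:5]1[CH2:2][O:4]1.C[C:6]([OH:10])=[O:1]`

The two reactions shown share their class: either one, taken from left to right as drawn, is an epoxidation of an alkene by a peracid (the Prilezhaev reaction).

The trifluoromethyl member and the methyl member share their alkene on the left and their epoxide on the right. That alkene is an amide whose nitrogen is bonded to C5, with C2 as the methylene end. The second molecule on the left is a peracid in each member: C6 is double-bonded to O10 and single-bonded to O1, O1 is bonded to O4, and O4 holds H4. The right-hand side of each member also has two molecules: an epoxide, with its three-membered ring, and a carboxylic acid.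

Now the bond changes, identical in both members. C2-O4 and C5-O4 are new bonds, and they close the epoxide ring. H4-O10 is a new bond as well. O4-H4 is lost, and O4-O1 is lost. C2-C5 drops to a single bond, C6-O10 drops to a single bond, and O1-C6 rises to a double bond.

The one changed group is the one on C6: trifluoromethyl in the trifluoromethyl member, methyl in the methyl member. On the left it stands directly on C6, an atom whose bonds to O1 and O10 change. O4 and H4 are further off, with O1 between C6 and O4. C2 and C5 belong to a separate molecule. On the right the group is still on C6, now in the acid, next to O1 and O10, and the epoxide does not contain it.

Both reaction energies are defined alike: the difference between the separate, relaxed molecules of the two sides, with the left-hand side subtracted; neither the kind of energy nor the medium changes: each number is an electronic reaction energy in the gas phase; two reaction energies within 1.0 kcal/mol of each other are too close to call; otherwise the more negative one is named as the lower; reactants and products keep the structures optimised at B3LYP-D3(BJ)/def2-SVP, at whichever level their energy is computed.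

The reaction energies at B3LYP-D3(BJ)/def2-SVP are -46.5 kcal/mol (the trifluoromethyl member) and -42.9 kcal/mol (the methyl member); the two differ by 3.6 kcal/mol, with the trifluoromethyl member the lower.

At ωB97M-V/def2-TZVP the trifluoromethyl member shows a reaction energy of -49.2 kcal/mol, the methyl member one of -45.9 kcal/mol; the difference comes to 3.3 kcal/mol, and the lower value belongs to the trifluoromethyl member.

The methyl member's reaction energy less the trifluoromethyl member's equals the energy of an exchange on paper, in which the methyl member's reaction runs forwards and the trifluoromethyl member's backwards.

As the level changes, the trifluoromethyl member's reaction energy shifts by -2.7 kcal/mol, the methyl member's by -3.0 kcal/mol; the difference between the two changes by 0.3 kcal/mol, from +3.6 kcal/mol to +3.3 kcal/mol.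

For this class the count runs over 570 pairs, which draw on 412 reactions: this change of level shifts a reaction energy by 1.8 kcal/mol and the difference within a pair by 0.2 kcal/mol, median sizes; in eight pairs out of ten the difference changes by at most 0.5 kcal/mol; for the 314 pairs that can be ranked at B3LYP-D3(BJ)/def2-SVP, the ranking at ωB97M-V/def2-TZVP is the same in 289, reversed in none and too close to call in 25; this pair is part of that count.

For a pair of the class that was not counted, no correction is applied: the difference at B3LYP-D3(BJ)/def2-SVP is taken over at ωB97M-V/def2-TZVP, and eight times out of ten that misses by 0.5 kcal/mol or less; the lower member stays the lower in 289 of 314 pairs that can be ranked; single reaction energies are shifted at least twice as much, 1.8 kcal/mol against 0.2 kcal/mol in the median; the counts compare one setting with the other and give no verdict on either level.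

Carried over unchanged, this pair's difference would be off by 0.3 kcal/mol, within the 0.5 kcal/mol allowed; and the trifluoromethyl member keeps the lower reaction energy from B3LYP-D3(BJ)/def2-SVP to ωB97M-V/def2-TZVP.

How often such an estimate holds was counted on some computed cases of the class; for further cases it may hold less often.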